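In `C1CC1[N+:5](=[CH2:2])[O-:3].C[C:6](C(F)(F)F)=[CH2:9]>>C[C@@:6]1(C(F)(F)F)[CH2:2][N:5](C2CC2)[O:3][CH2:9]1`, two new bonds have to be made, C2-C6 and O3-C9. The step drawn here, read from left to right, is a 1,3-dipolar cycloaddition of a nitrone to an alkene. C2 is the methylene end of the dipole and carries the double bond to N5. O3 is bonded to N5 and has a formal negative charge, while N5 bears the formal positive charge and the cyclopropyl ring. On the alkene, C6 bears the methyl and trifluoromethyl groups, and C9 is the unsubstituted methylene end. C2-N5 drops to a single bond and C6-C9 drops to a single bond. C2, N5, O3, C9 and C6 end up in one five-membered ring, and the formal charges are gone from the product. The transition state of this step is the endo one, with methyl as the reference group.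

What does it cost to reach that saddle point? From which starting point is the cost counted, and how far does the answer move with that choice? What happens to the number when the method changes on the same structures, and when a medium is added? And where does the step lead?

For a first number, unless something else is named, an energy here is an electronic energy at ωB97M-V/def2-TZVP on geometries from B3LYP-D3(BJ)/def2-SVP in the gas phase and a barrier is counted from the separated molecules. For the pair reacting here, the calculation gives a 12.6 kcal/mol barrier above the separated molecules, in electronic energy at ωB97M-V/def2-TZVP//B3LYP-D3(BJ)/def2-SVP in the gas phase. The two partners also form a complex, and this minimum is a starting point of its own. Measured on that scale, the same saddle point carries an 18.2 kcal/mol barrier above the complex of the two partners, in electronic energy at ωB97M-V/def2-TZVP//B3LYP-D3(BJ)/def2-SVP in the gas phase. How far apart do the two zeros lie for the method that built the geometries? Counted from the complex of the two partners the barrier in electronic energy at B3LYP-D3(BJ)/def2-SVP in the gas phase is 7.4 kcal/mol higher than counted from the separated molecules. Keep basis-set superposition in mind: with a double-zeta basis, partners that sit close use each other's basis functions, so the complex and the saddle point both come out a few kcal/mol too low relative to the separated molecules.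

Now the starting point stays at the separated molecules, and the method changes. Level after level on the same structures (the saddle point and the minima on both sides, from B3LYP-D3(BJ)/def2-SVP), the barrier in electronic energy above the separated molecules in the gas phase reads 7.3 kcal/mol at B3LYP-D3(BJ)/def2-SVP, 13.3 kcal/mol at M06-2X/def2-TZVP, 10.9 kcal/mol at PBE0-D3(BJ)/def2-TZVP and 12.6 kcal/mol at ωB97M-V/def2-TZVP. Two of these numbers also come as shifts against the method that produced the geometries. Set against B3LYP-D3(BJ)/def2-SVP, M06-2X/def2-TZVP//B3LYP-D3(BJ)/def2-SVP raises the barrier, counted from the separated molecules, by 6.0 kcal/mol; both barriers are in electronic energy in the gas phase. Next, set against B3LYP-D3(BJ)/def2-SVP, PBE0-D3(BJ)/def2-TZVP//B3LYP-D3(BJ)/def2-SVP raises the barrier, counted from the separated molecules, by 3.6 kcal/mol; both barriers are in electronic energy in the gas phase.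

Last comes the medium around the reacting pair. The barrier, counted from the separated molecules, rises by 2.4 kcal/mol on the way from the gas phase into a conductor-like polarizable continuum model of acetonitrile, at B3LYP-D3(BJ)/def2-SVP, in electronic energy. With a second continuum treatment of the same solvent, the barrier, counted from the separated molecules, rises by 1.4 kcal/mol on the way from the gas phase into the SMD (solvation model based on density) continuum model of acetonitrile, at B3LYP-D3(BJ)/def2-SVP, in electronic energy. Turning to the other solvent, the barrier, counted from the separated molecules, rises by 1.3 kcal/mol on the way from the gas phase into a conductor-like polarizable continuum model of toluene, at B3LYP-D3(BJ)/def2-SVP, in electronic energy. Its second treatment completes the comparison: the barrier, counted from the separated molecules, rises by 1.1 kcal/mol on the way from the gas phase into the SMD (solvation model based on density) continuum model of toluene, at B3LYP-D3(BJ)/def2-SVP, in electronic energy.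

Where does the step lead? The step has a reaction energy that comes to -19.2 kcal/mol between the minima at the two ends of the path, in electronic energy at B3LYP-D3(BJ)/def2-SVP in the gas phase. The same step ends with a reaction energy that comes to -24.6 kcal/mol between the minima at the two ends of the path, in electronic energy at ωB97M-V/def2-TZVP//B3LYP-D3(BJ)/def2-SVP in the gas phase.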